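In `CC(C)[C:3]1=[CH:1][CH2:7][S:4](=O)(=O)[C@H:5]1C>>CC(C)/[C:3]([CH:1]=[CH2:7])=[CH:5]/C.O=[S:4]=O`, S4 carries two oxygens and is bonded to two carbons: C7, a methylene, and C5, which bears a methyl group and one hydrogen and has its configuration drawn. Next to C5 stands C3, with an isopropyl group on it, and next to C7 stands C1, with one hydrogen. As drawn, from left to right, this step is a cheletropic loss of sulfur dioxide from a 3-sulfolene to a diene. The reactant is a five-membered ring of one sulfur and four carbons, with one carbon-carbon double bond in it, between C1 and C3. The product side holds two separate molecules. One is sulfur dioxide, made up of S4 and its two oxygens, with no carbon left on the sulfur. The other is an open-chain diene whose backbone runs C7, C1, C3, C5. C7-S4 and C5-S4 break. C7-C1 rises to a double bond, and C3-C5 rises to a double bond. C1-C3 drops to a single bond. The drawing gives the double bond between C3 and C5 a fixed geometry, and C5, a stereocentre in the reactant, is one end of it. Electronic energies in the gas phase are used throughout; reaction energies are differences between the separate, relaxed molecules of the two sides; the two levels differ in how the energy is computed, not in the structures: the geometries are those of B3LYP-D3(BJ)/def2-SVP. This step's reaction energy is 4.6 kcal/mol at B3LYP/def2-SVP and 12.4 kcal/mol at B3LYP-D3(BJ)/def2-SVP, a shift of +7.8 kcal/mol. Within the class, over 493 counted steps, the same change of level shifts the reaction energy by +7.6 kcal/mol in the median, by +6.3 kcal/mol to +10.1 kcal/mol in eight of ten; this step is among those counted and lies inside that span. For a further step in this class, add 7.6 kcal/mol to its reaction energy at B3LYP/def2-SVP to estimate the one at B3LYP-D3(BJ)/def2-SVP; 2.5 kcal/mol is the margin, as far as that span reaches from the median; such a margin covers the move from one level to the other and says nothing of the error left at the second. This step by the rule: 4.6 kcal/mol plus 7.6 kcal/mol comes to 12.2 kcal/mol; the value computed at B3LYP-D3(BJ)/def2-SVP is 12.4 kcal/mol; the difference, 0.2 kcal/mol, is inside the margin. This step's reaction energy is better taken from ωB97M-V/def2-TZVP, which on the same geometries gives +21.5 kcal/mol.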